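We start at the reactant end of the path, with every bond still as drawn on the left of `N#Cc1cccc([C:4]#[N+:5][O-:9])c1.CO[C:3]#[CH:1]>>CO[c:3]1[o:9][n:5][c:4](-c2cccc(C#N)c2)[cH:1]1`. As drawn, from left to right, this step is a 1,3-dipolar cycloaddition of a nitrile oxide to an alkyne.

I read this the way I read any planned ring closure, taking the partners one at a time. One of them, `N#Cc1cccc([C:4]#[N+:5][O-:9])c1`, is an aryl nitrile oxide. Its reacting chain runs C4, N5, O9. C4 is joined to N5 by a triple bond, N5 carries the formal plus charge and O9 the formal minus charge. C4 has one other neighbour, a carbon of a benzene ring, and that ring carries a cyano group meta to the point of attachment. The other partner, `[CH:1]#[C:3]OC`, is an alkyne with a methoxy group on it. Its two reacting carbons are C1 and C3, joined by a triple bond. C3 bears the methoxy group through its oxygen, and C1 bears a single hydrogen.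

Two bonds form. C4-C1 joins the carbon of the nitrile oxide to the hydrogen-bearing carbon of the alkyne, and O9-C3 joins the oxygen of the nitrile oxide to the methoxy-bearing carbon. That pairing decides where each group ends up in the product, the isoxazole `CO[c:3]1[cH:1][c:4](-c2cccc(C#N)c2)[n:5][o:9]1`. Walking round its ring from O9, one meets N5, C4, C1, C3 and then O9 again. The aryl group sits on C4, next to N5 and C1. The hydrogen sits on C1, between C4 and C3. The methoxy group sits on C3, next to the ring oxygen O9. C4-N5, drawn triple in the nitrile oxide, is drawn double in the product, and C1-C3, drawn triple in the alkyne, is drawn double there too. The product carries no formal charges. The cyano group on the benzene ring is drawn the same on both sides. The reacting atoms C4, N5, O9, C3 and C1 form a ring of five atoms at the saddle point.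

Energies are electronic, at B3LYP-D3(BJ)/def2-SVP in the gas phase, counted from the complex of the two partners; how far a bond has come means the share made of its change in Wiberg bond order between the path's two ends. The step has a barrier of 14.6 kcal/mol and a reaction energy of -84.7 kcal/mol. At the saddle point C4-C1 measures 2.16 Å (bond order 0.28) and O9-C3 measures 2.76 Å (bond order 0.12). There the two forming bonds have come 17% of their way on the mean; in its class, 158 steps computed alike, the median is 18% and eight of ten lie between 16% and 20%: this step lies at the lower edge of that span, within a point of its end. Up to a reaction energy of -76.0 kcal/mol, their median, these steps make up the more downhill half, with saddle points at a median of 17%; the other half at 19%: in this class the bonds have come less far at the saddle points of the more downhill steps; this step is of the more downhill half. Taken class by class, 167 classes computed alike: the classes' saddle points lie at a median of 26% in the third with the most downhill median reaction energies (-107.9 kcal/mol to -35.0 kcal/mol), 39% in the middle third, 51% in the third at the uphill end (-7.8 kcal/mol to +38.4 kcal/mol); this step's class, at -76.0 kcal/mol, belongs to the first third; for related steps textbooks know this direction, the more downhill the earlier the saddle point, as the Hammond postulate. Eight of ten or more of the steps of this step's class keep within 2 points of its median; allow for as much on a next step of the class; less far the more downhill that next step is.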